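Groups around the reacting atoms, straight off the drawing: `c1c[c:3]c(N(C[CH:5]=[CH2:1])C(=O)c2cc3CN(C(c4c(C)cco4)=O)CCn3n2)cc1>>c1c(C)c(C(=O)N2Cc3cc(C(N4c5[c:3](cccc5)[C@H:5]([CH2:1])C4)=O)nn3CC2)oc1`. C3 is the ring carbon with the open valence, and it sits ortho to the ring carbon that carries the amide nitrogen. That same nitrogen carries the allyl group through a methylene carbon, so C5 is the inner alkene carbon and C1 is the terminal one. The amide carbonyl also sits on this nitrogen and links it to the pyrazole ring. The step is an attack of an aryl radical on an allyl group that closes a five-membered ring. One bond forms, C5-C3, and C1-C5 turns into a single bond. In the product C1 carries the open valence.

From these structures the forecaster reasoned that an aryl radical is very reactive. It argued that a strong carbon-carbon sigma bond would be gained for a weak alkene pi bond. The closure should therefore be strongly exothermic, with an early transition state. The short tether should raise the barrier only slightly. The forecaster concluded that the barrier should be low, since closures of this kind should be very fast. The forecaster expected the forming C5-C3 bond to be long at that early transition state.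

Now the geometry. The computed saddle point has C5-C3 of length 2.37 Å at the saddle and C1-C5 at 1.34 Å at the transition state. The forecast of 2.32 Å for C5-C3 proved 0.05 Å too short. For comparison, the reactant has C1-C5 measuring 1.32 Å at the path's reactant end. The product has a C5-C3 separation of 1.52 Å at the end of the path and C1-C5 at 1.48 Å at the path's end.

The height comes next. The source of both energies and geometries is OrbMol v2, which is a neural network potential. Energies are gas-phase electronic energy, measured from the minimum on the reactant side. The ring closure has a 1.4 kcal/mol barrier. The blind forecast of 6.0 kcal/mol for the barrier was 4.6 kcal/mol too high. Last number for my notes: this step has a reaction energy that comes to -38.3 kcal/mol from the first minimum to the last. The barrier comes from one initial conformer. The potential was trained to match ωB97M-V in def2-TZVPD.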